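`[CH:2]#[N+:7][CH2-:6].CN(C)/[CH:1]=[CH:3]/C#N>>CN(C)[C@H:1]1[CH2:6][N:7]=[CH:2][C@@H:3]1C#N`

Two molecules are drawn on the left: a small one with a terminal methine carbon triply bonded to a positive nitrogen that carries a negative methylene, and an alkene with a dimethylamino group at one end and a cyano group at the other. On the right stands a five-membered ring. C2-C3 forms and C6-C1 forms.

Partner A is `[CH:2]#[N+:7][CH2-:6]`, which bears C2, C6 and N7, and partner B is `CN(C)/[CH:1]=[CH:3]/C#N`, which bears C1 and C3.

For the alkene and the methylene end alike, where the path begins, the two partners lie side by side in one complex.

The Wiberg bond orders (IAO basis, at B3LYP-D3(BJ)/def2-SVP) of the bonds that change, each at the reactant end of the path, at the transition state and at the product end: C2-C3 0.00, 0.26, 0.96; C6-C1 0.00, 0.29, 0.96; C3-C1 1.58, 1.42, 0.95; N7-C6 1.65, 1.35, 1.01.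

The transition state has a single imaginary frequency of 461i cm-1; the stretching of the two forming bonds in that mode is shared about evenly: C2-C3 50%, C6-C1 50%.

C2, N7 and C6 make up the whole heavy-atom chain of one molecule, while C1 and C3 are the two alkene carbons of the other, C1 holding the dimethylamino group and C3 the cyano group. In the calculation, to reach its shape at the transition state partner A needs 16.3 kcal/mol of electronic energy and partner B 8.7 kcal/mol at B3LYP-D3(BJ)/def2-SVP in the gas phase: the larger part of the distortion is partner A's. Against that cost, the C2-C3 and C6-C1 contacts come with an electronic interaction energy of -15.1 kcal/mol between the two distorted partners at the transition state at B3LYP-D3(BJ)/def2-SVP in the gas phase.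

In e, and once more in the order reactant end of the path, transition state, product end, the labelled atoms bear these IAO charges, at B3LYP-D3(BJ)/def2-SVP: C2 -0.24, -0.07, 0.02; N7 0.02, -0.04, -0.25; C6 -0.27, -0.28, -0.17; C3 -0.32, -0.25, -0.18; C1 0.03, -0.02, -0.01.

C2 is the terminal methine carbon, drawn with a triple bond to N7 on the left and with a double bond to N7 in the ring, where its new neighbour is the carbon that bears the cyano group. Among the ring atoms, the largest shift toward positive charge among the labelled atoms on the way to the transition state is C2's: 0.17 e.

For the closing of the ring through C2 and C6, the computed path has a barrier of 12.1 kcal/mol in electronic energy above the separated molecules at ωB97M-V/def2-TZVP//B3LYP-D3(BJ)/def2-SVP in the gas phase.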